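How high is the barrier for this step, and how long is the forming bond at its transition state: `c1cc([C:7]([C@@]23C(c4ccccc4)=C(CCCCCC)C[C@H]3CCCC2)=[CH2:1])ccc1.[N:8](C)(C)[CH2:2]>>c1cc(ccc1)[C:7]([C@@]12CCCC[C@@H]1CC(CCCCCC)=C2c1ccccc1)[CH2:1][CH2:2][N:8](C)C`?

The forecaster reasoned that the radical at C2 would attack the open terminal carbon C1, and that the unpaired electron would move to C7. The step is an attack of a carbon radical on the methylene carbon of a vinyl arene. Let us read the drawing slowly before going on. C1 is the methylene end of the double bond to C7. C7 bears a phenyl ring and a quaternary ring-fusion carbon. C2 is bonded to N8, which carries two methyl groups. As drawn, C1-C2 forms and C1-C7 becomes single.

Now for the rest of the forecaster's thinking. It expected a strongly exothermic step, since a new sigma bond would replace a pi bond and benzylic delocalisation would be gained. The forecaster judged the radical to be nucleophilic, since the lone pair on nitrogen should raise its singly occupied orbital. Overlap with the low-lying pi-star orbital of the styrene unit should be favourable, though no electron-withdrawing group would give strong polar help. The quaternary carbon on C7 should twist the phenyl ring out of the alkene plane and cost some conjugation, which should raise the barrier slightly. The radical would come in at the open methylene end, so the forecaster judged the cost of that approach to be slight. The forecaster concluded that so exothermic a step would have an early transition state, and that C1 would show only slight pyramidalisation. The forecaster reasoned that electronic energy would carry no entropy penalty, and that dispersion attraction between the two molecules would lower the transition state. The forecaster concluded with one figure for the barrier and one for C1-C2 at the saddle.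

Now we can turn to the calculation: gas-phase electronic energy is meant, counted from the separate molecules. The origin of the geometries and energies is a neural network potential named OrbMol v2.

The radical meets a 4.2 kcal/mol barrier at C1. The blind guess of 4.0 kcal/mol for the barrier was 0.2 kcal/mol too low. The step as a whole carries a reaction energy that comes to -23.8 kcal/mol between the separate, relaxed molecules of the two sides. A single starting conformer lies behind the barrier.

Let us take the geometry one bond at a time, beginning with the two bonds that are present on both sides. The computation finds C1-C7 of length 1.33 Å in the path's first minimum and N8-C2 at 1.37 Å at the reactant end. Then come C1-C7 at 1.37 Å at the saddle point and N8-C2 at 1.38 Å at the transition state. Then come C1-C7 at 1.50 Å at the end of the path and N8-C2 at 1.45 Å at the path's end.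

The bond that forms remains, which was your second question. The optimised structure shows C1-C2 at 1.55 Å at the path's product end. Beside that stands C1-C2 at 2.21 Å at the saddle point. The guess of 2.35 Å for C1-C2 lay 0.14 Å too long. The potential was fitted to ωB97M-V/def2-TZVPD. A correction fitted to DFT on steps of this kind raised the energy of the separated reactants by four tenths of a kcal/mol.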